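`Clc1cccc([N:8]=[N+:7]=[N-:4])c1.C/[CH:9]=[CH:6]/[N+](=O)[O-]`

Look first at the ring in which the bonds change: at the saddle point of this step the reacting atoms form a ring of five, N8, N7, N4, C9 and C6, and you can find each of them in the reaction as drawn, `Clc1cccc([N:8]=[N+:7]=[N-:4])c1.C/[CH:9]=[CH:6]/[N+](=O)[O-]>>C[C@@H:9]1[N:4]=[N:7][N:8](c2cccc(Cl)c2)[C@H:6]1[N+](=O)[O-]`. As drawn, from left to right, this step is a 1,3-dipolar cycloaddition of an azide to an alkene.

What do the structures tell you? The azide runs N8, N7, N4, and N8 carries the chlorophenyl ring. The alkene joins C6, which bears the nitro group, to C9, which bears the methyl group. Two bonds form: N8-C6 and N4-C9. C6-C9 drops to a single bond, and N8-N7 drops to a single bond.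

Where was the geometry found? The saddle point and the minima on both sides were optimised at B3LYP-D3(BJ)/def2-SVP, and every other level you meet in this case is a single point on those structures. That leaves two open questions for you. What does each of the other levels do to the barrier of this saddle point? And what barrier does each level give? Unless the sentence names something else, read every energy as electronic energy at B3LYP-D3(BJ)/def2-SVP in the gas phase and every barrier as measured from the separated molecules.

Take the shifts first, and begin with B3LYP/6-31G(d). Set against B3LYP-D3(BJ)/def2-SVP, B3LYP/6-31G(d)//B3LYP-D3(BJ)/def2-SVP raises the barrier, counted from the separated molecules, by 6.6 kcal/mol; both barriers are in electronic energy in the gas phase. What about B3LYP-D3(BJ)/def2-TZVP, where the basis set is the one thing changed? Set against B3LYP-D3(BJ)/def2-SVP, B3LYP-D3(BJ)/def2-TZVP//B3LYP-D3(BJ)/def2-SVP raises the barrier, counted from the separated molecules, by 4.7 kcal/mol; both barriers are in electronic energy in the gas phase. Now keep that basis set and change the functional: what does PBE0-D3(BJ)/def2-TZVP do? Set against B3LYP-D3(BJ)/def2-SVP, PBE0-D3(BJ)/def2-TZVP//B3LYP-D3(BJ)/def2-SVP raises the barrier, counted from the separated molecules, by 3.4 kcal/mol; both barriers are in electronic energy in the gas phase.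

So what are the barriers themselves? You start from the level of the geometry, where the calculation gives a 12.7 kcal/mol barrier above the separated molecules, in electronic energy at B3LYP-D3(BJ)/def2-SVP in the gas phase. Take the single points in the same order as before. The first of them comes out at a 19.3 kcal/mol barrier above the separated molecules, in electronic energy at B3LYP/6-31G(d)//B3LYP-D3(BJ)/def2-SVP in the gas phase. The second yields a 17.4 kcal/mol barrier above the separated molecules, in electronic energy at B3LYP-D3(BJ)/def2-TZVP//B3LYP-D3(BJ)/def2-SVP in the gas phase. For the third you read a 16.1 kcal/mol barrier above the separated molecules, in electronic energy at PBE0-D3(BJ)/def2-TZVP//B3LYP-D3(BJ)/def2-SVP in the gas phase.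

One more question: what do these levels say about the two ends of the step, the azide and alkene on one side and the drawn product on the other? The level of the geometry gives a -27.6 kcal/mol reaction energy between the separate, relaxed molecules of the two sides, in electronic energy at B3LYP-D3(BJ)/def2-SVP in the gas phase. In the same order as before, the first single point brings a -20.4 kcal/mol reaction energy between the separate, relaxed molecules of the two sides, in electronic energy at B3LYP/6-31G(d)//B3LYP-D3(BJ)/def2-SVP in the gas phase. The second comes to a -20.8 kcal/mol reaction energy between the separate, relaxed molecules of the two sides, in electronic energy at B3LYP-D3(BJ)/def2-TZVP//B3LYP-D3(BJ)/def2-SVP in the gas phase. With the third you have a -29.8 kcal/mol reaction energy between the separate, relaxed molecules of the two sides, in electronic energy at PBE0-D3(BJ)/def2-TZVP//B3LYP-D3(BJ)/def2-SVP in the gas phase.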